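Which bonds change in the step `CC[C@H]1[C@H](C=O)[C@@H:1]2[CH:3]=[N:5][C@@:7]1(C)[N:6]=[N:9]2>>CC[C@H]1[C@H](C=O)[CH:1]=[CH:3][N:5]=[C:7]1C.[N:9]#[N:6]`, and how high is its barrier? In the reactant, bridgehead C7 carries a methyl group and bridgehead C1 a hydrogen; the ring carbon next to C7 bears an ethyl group, and the ring carbon next to C1 bears a formyl group. Three two-atom bridges join C1 and C7: N6 and N9, linked by a double bond; C3 and N5, also linked by a double bond; and the two substituted ring carbons. As drawn, from left to right, this step is a retro-Diels-Alder loss of dinitrogen from the bicyclic adduct of an azine and an alkene. C7-N6 breaks and N9-C1 breaks, which releases N6 and N9 as dinitrogen, `[N:9]#[N:6]`. N6-N9 rises to a triple bond. C3-N5 drops to a single bond, while C1-C3 and C7-N5 each rise to a double bond. The organic product `CC[C@@H]1[C:7](C)=[N:5][CH:3]=[CH:1][C@H]1C=O` has one six-membered ring, made of N5 and five carbons, and its two new double bonds flank C3-N5. C1 now bears its hydrogen, C3 and the formyl-bearing carbon; C7 bears its methyl group, N5 and the ethyl-bearing carbon. Both barriers are electronic energies in the gas phase, counted from the reactant at its lowest located minimum, on geometries from B3LYP-D3(BJ)/def2-SVP. The barrier of this step: 6.6 kcal/mol at B3LYP-D3(BJ)/def2-SVP; 10.6 kcal/mol at ωB97M-V/def2-TZVP; the move, +4.0 kcal/mol. That move has a median of +3.3 kcal/mol in its class (376 steps computed alike) and runs from +2.8 kcal/mol to +3.8 kcal/mol in eight of ten: this step lies over the upper end of that span. Take the barrier at B3LYP-D3(BJ)/def2-SVP of a next step computed alike and add the median of its class; the barrier at ωB97M-V/def2-TZVP should lie within 0.5 kcal/mol of that: the sum lay that near in eight of ten or more of the steps counted. This step's own barriers, 6.6 kcal/mol at B3LYP-D3(BJ)/def2-SVP and 10.6 kcal/mol at ωB97M-V/def2-TZVP, differ by 4.0 kcal/mol; the class's median added gives a sum of 9.9 kcal/mol, 0.7 kcal/mol away: outside the allowance. The 376 steps counted include this step.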